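Which bonds have to be made, and which have to give way, in `COC(=O)[N-:6][N+:2](C)=[CH2:8].c1cncc([C:4]#[CH:1])c1>>COC(=O)[N:6]1[N:2](C)[CH2:8][C:4](c2cccnc2)=[CH:1]1`? C8-C4 forms and N6-C1 forms, two new bonds. No bond is lost outright: C8-N2 drops to a single bond, and C4-C1, triple as drawn, ends as a double bond. The drawn product holds a five-membered ring of N6, N2, C8, C4 and C1, with the pyridine ring on C4 and a hydrogen on C1. The step drawn here, read from left to right, is a 1,3-dipolar cycloaddition of an azomethine imine to an alkyne.

What has to be known before any number can be read? Where the structures came from. The saddle point and the minima on both sides were optimised at B3LYP-D3(BJ)/def2-SVP, and every other level below is a single point on those geometries. Two questions stay open. How high is the barrier at each level, and how negative is the reaction energy? How large is each shift against the geometry's own level?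

Unless something else is named, an energy here is an electronic energy at B3LYP-D3(BJ)/def2-SVP in the gas phase and a barrier is counted from the separated molecules. The reference comes from the geometry's own level, with a 5.4 kcal/mol barrier at B3LYP-D3(BJ)/def2-SVP in the gas phase, in electronic energy, above the separated molecules. The whole step comes to a reaction energy of -65.8 kcal/mol at B3LYP-D3(BJ)/def2-SVP in the gas phase, in electronic energy, between the separate, relaxed molecules of the two sides.

Now the test: what does M06-2X/6-31G(d) say of this saddle point? The calculation arrives at a 7.2 kcal/mol barrier at M06-2X/6-31G(d)//B3LYP-D3(BJ)/def2-SVP in the gas phase, in electronic energy, above the separated molecules. For the two sides of the step there is a reaction energy of -67.4 kcal/mol at M06-2X/6-31G(d)//B3LYP-D3(BJ)/def2-SVP in the gas phase, in electronic energy, between the separate, relaxed molecules of the two sides. How far is that from the reference? Set against B3LYP-D3(BJ)/def2-SVP, M06-2X/6-31G(d)//B3LYP-D3(BJ)/def2-SVP raises the barrier, counted from the separated molecules, by 1.8 kcal/mol; both barriers are in electronic energy in the gas phase.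

What of M06-2X/def2-TZVP? This single point brings a 10.4 kcal/mol barrier at M06-2X/def2-TZVP//B3LYP-D3(BJ)/def2-SVP in the gas phase, in electronic energy, above the separated molecules. Between the two sides stands a reaction energy of -60.6 kcal/mol at M06-2X/def2-TZVP//B3LYP-D3(BJ)/def2-SVP in the gas phase, in electronic energy, between the separate, relaxed molecules of the two sides. The shift has to be asked for again. Set against B3LYP-D3(BJ)/def2-SVP, M06-2X/def2-TZVP//B3LYP-D3(BJ)/def2-SVP raises the barrier, counted from the separated molecules, by 5.0 kcal/mol; both barriers are in electronic energy in the gas phase.

Another name has to be heard. What does ωB97X-D/def2-TZVP bring? Here the saddle point carries an 11.3 kcal/mol barrier at ωB97X-D/def2-TZVP//B3LYP-D3(BJ)/def2-SVP in the gas phase, in electronic energy, above the separated molecules. The two sides are separated by a reaction energy of -63.7 kcal/mol at ωB97X-D/def2-TZVP//B3LYP-D3(BJ)/def2-SVP in the gas phase, in electronic energy, between the separate, relaxed molecules of the two sides. And the shift? Set against B3LYP-D3(BJ)/def2-SVP, ωB97X-D/def2-TZVP//B3LYP-D3(BJ)/def2-SVP raises the barrier, counted from the separated molecules, by 5.9 kcal/mol; both barriers are in electronic energy in the gas phase.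

The same three questions go to ωB97M-V/def2-TZVP. The saddle point now carries a 9.1 kcal/mol barrier at ωB97M-V/def2-TZVP//B3LYP-D3(BJ)/def2-SVP in the gas phase, in electronic energy, above the separated molecules. The step as a whole comes to a reaction energy of -63.3 kcal/mol at ωB97M-V/def2-TZVP//B3LYP-D3(BJ)/def2-SVP in the gas phase, in electronic energy, between the separate, relaxed molecules of the two sides. Set against B3LYP-D3(BJ)/def2-SVP, ωB97M-V/def2-TZVP//B3LYP-D3(BJ)/def2-SVP raises the barrier, counted from the separated molecules, by 3.7 kcal/mol; both barriers are in electronic energy in the gas phase.

One level remains, PBE0-D3(BJ)/def2-SVP, and it owes the same answers. Its single point brings a 3.8 kcal/mol barrier at PBE0-D3(BJ)/def2-SVP//B3LYP-D3(BJ)/def2-SVP in the gas phase, in electronic energy, above the separated molecules. The step as a whole stands at a reaction energy of -75.0 kcal/mol at PBE0-D3(BJ)/def2-SVP//B3LYP-D3(BJ)/def2-SVP in the gas phase, in electronic energy, between the separate, relaxed molecules of the two sides. Set against B3LYP-D3(BJ)/def2-SVP, PBE0-D3(BJ)/def2-SVP//B3LYP-D3(BJ)/def2-SVP lowers the barrier, counted from the separated molecules, by 1.6 kcal/mol; both barriers are in electronic energy in the gas phase.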